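Which bonds have to be made and broken in `COc1cccc([C:2](=O)[O:6]/[C:4](C)=[N:5]/C)c1>>COc1cccc([C:2](=O)[N:5](C)[C:4](C)=[O:6])c1`?

N5-C2 has to be made and O6-C2 has to be broken. The step drawn here, read from left to right, is a Mumm rearrangement. Take the left side of the arrow first. The molecule there is an isoimide: a benzene ring carries a methoxy group and, meta to it, the carbonyl carbon C2. C2 has three partners: the ring, its own carbonyl oxygen and, by a single bond, O6. O6 is a bridge with two carbon partners, C2 and C4. C4 bears a methyl group, and a double bond links it to N5. N5 bears a methyl group and has C4 as its one other partner, which gives this nitrogen two neighbours in all.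

Now the right side of the arrow. The molecule there is an imide, an isomer of the one on the left, and neither side carries a formal charge. C2 passes from O6 to N5, and its partners are now the ring, the carbonyl oxygen and N5. C4-O6 rises to a double bond. C4-N5 drops to a single bond. O6 is now a carbonyl oxygen with C4 as its one partner, and C4 with its methyl group and O6 makes an acetyl group on N5. N5 has three neighbours here, all joined by single bonds: C2, C4 and the methyl carbon.

The geometries come from B3LYP-D3(BJ)/def2-SVP and stay the same at both levels; each reaction energy is taken between the reactant and the product, each at its lowest located minimum; the energies are electronic, in the gas phase. At B3LYP/def2-SVP this step's reaction energy is -13.5 kcal/mol; at B3LYP-D3(BJ)/def2-SVP it is -16.1 kcal/mol: a shift of -2.6 kcal/mol. Among the 147 steps counted for this class, the shift has its median at -2.5 kcal/mol; -3.3 kcal/mol to -1.1 kcal/mol holds eight of ten; this step, one of those counted, lies inside that span. With a further step of this class in hand, the reaction energy at B3LYP-D3(BJ)/def2-SVP is estimated as the one at B3LYP/def2-SVP less 2.5 kcal/mol, with a margin of 1.4 kcal/mol (how far the span above reaches from its median); such a margin covers the move from one level to the other and says nothing of the error left at the second. This step by the rule: -13.5 kcal/mol less 2.5 kcal/mol comes to -16.0 kcal/mol, against -16.1 kcal/mol at B3LYP-D3(BJ)/def2-SVP, a gap of 0.1 kcal/mol, inside the margin.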